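`Cl[C:1]#[N+:2][N-:4]c1ccccc1.COCC[C:7]#[CH:9]>>COCC[c:7]1[n:4](-c2ccccc2)[n:2][c:1](Cl)[cH:9]1`

`c1ccc([N-:4][N+:2]#[CH:1])cc1.COCC[C:7]#[CH:9]>>COCC[c:7]1[n:4](-c2ccccc2)[n:2][cH:1][cH:9]1`

Taken from left to right as drawn, the one reaction is a 1,3-dipolar cycloaddition of a nitrile imine to an alkyne and so is the other.

One swap separates the two: the chloro member has a chlorine on C1 where the hydrogen member has a hydrogen. The rest of the drawing is common to both members. Left-hand side: two separate molecules. One is the nitrile imine: C1 is triply bonded to N2, N2 carries the formal plus charge and is singly bonded to N4, and N4 carries the formal minus charge and a phenyl ring. The other is a terminal alkyne: C7 and C9 share the triple bond, C9 has its hydrogen, and C7 has a two-carbon chain ending in a methoxy group. Right-hand side: one molecule with a new five-membered ring running C1, N2, N4, C7, C9 and back to C1, and no formal charges. New bonds: C1-C9 forms and N4-C7 forms, two bonds that the left-hand side lacks. Gone are the two triple bonds: C1-N2 and C9-C7 are triple on the left-hand side and ring bonds on the right-hand side, each atom pair still joined. Now the changed group. On the left-hand side it sits directly on C1, the end of the nitrile imine opposite N4. On the right-hand side it is still on C1, now a ring carbon between N2 and C9. Either way it sits on an atom whose bonds change.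

Reactants and products keep the structures optimised at B3LYP-D3(BJ)/def2-SVP, at whichever level their energy is computed; for both members the reaction energy is taken between the separate, relaxed molecules of the two sides, right-hand side less left-hand side; which member has the lower, that is the more negative, reaction energy is said only for differences above 1.0 kcal/mol; gas phase and electronic energy are common to the four reaction energies.

The chloro member has a reaction energy of -114.2 kcal/mol at B3LYP-D3(BJ)/def2-SVP, the hydrogen member one of -108.7 kcal/mol: a difference of 5.5 kcal/mol, and the chloro member lies lower.

The reaction energies at B3LYP-D3(BJ)/def2-TZVP are -105.0 kcal/mol (the chloro member) and -99.6 kcal/mol (the hydrogen member); the difference comes to 5.4 kcal/mol, and the lower value belongs to the chloro member.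

On paper, the hydrogen member's reaction forwards and the chloro member's backwards add up to an exchange, whose energy is the hydrogen member's reaction energy less the chloro member's.

From B3LYP-D3(BJ)/def2-SVP to B3LYP-D3(BJ)/def2-TZVP, +9.2 kcal/mol is the shift of the chloro member's reaction energy and +9.1 kcal/mol that of the hydrogen member's; with its sign, the difference is +5.5 kcal/mol before and +5.4 kcal/mol after the change, 0.1 kcal/mol apart.

From 136 reactions of this class 114 pairs were formed and counted: 0.5 kcal/mol is the median size of a difference's change, 8.6 kcal/mol that of a reaction energy's shift; in eight pairs out of ten the change is 0.9 kcal/mol or less; of 87 pairs with a lower member at B3LYP-D3(BJ)/def2-SVP, that member is still the lower at B3LYP-D3(BJ)/def2-TZVP in 85, the other one in none, and the call is too close in 2; this pair was itself counted.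

If the pair is a new one of this class, the difference at B3LYP-D3(BJ)/def2-SVP is kept as the estimate at B3LYP-D3(BJ)/def2-TZVP, with 0.9 kcal/mol either way covering eight cases out of ten; in 85 of the 87 ranked pairs the lower member stays the same; single reaction energies are shifted at least twice as much, 8.6 kcal/mol against 0.5 kcal/mol in the median; whether either level is right in itself, these counts do not say.

This pair: a change of 0.1 kcal/mol in the difference, within the 0.9 kcal/mol that covers eight pairs in ten; the chloro member stays the lower member, at B3LYP-D3(BJ)/def2-SVP and at B3LYP-D3(BJ)/def2-TZVP.

How often such an estimate holds was counted on some computed cases of the class; for further cases it may hold less often.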